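As drawn in `C=[CH:6]C.N[C:7](=O)[N:3](O)O>>C=[C:6](C)[N:3](O)O.N[CH:7]=O`, C6 bears H6, a methyl group and a double bond to a methylene end, C7 bears a carbonyl oxygen, an amino group and N3, and N3 bears two hydroxy groups. In this step a carbon-hydrogen bond forms, a carbon-nitrogen bond forms, a carbon-hydrogen bond breaks and a carbon-nitrogen bond breaks; the steps of its class, steps that start from two molecules, taken from a public data set and computed anew, all share this pattern of bonds between the same elements. The sorting looks at the changing bonds and at which of them share an atom, at nothing beyond in the molecules; the members hold up to 9 non-hydrogen atoms.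

What are the two molecules? `C=[CH:6]C` is propene, and C6 is its inner alkene carbon. `N[C:7](=O)[N:3](O)O` is a urea, with C7 as its carbonyl carbon and N3 as one of its two nitrogens.

Which bonds change? C6-H6 breaks in propene, and N3-C7 breaks in the urea. H6-C7 forms, and C6-N3 forms. Each of the two new bonds joins an atom of propene to an atom of the urea.

Which atoms make up the ring at the saddle point? There the reacting atoms form a ring of four atoms, running C6, H6, C7, N3.

What is new in the products? In `C=[C:6](C)[N:3](O)O` the new bond is C6-N3: C6 now bears N3 where H6 stood. `N[CH:7]=O` is formamide, and its new bond is H6-C7: C7 now bears the former H6 where N3 stood.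

Gas phase, electronic energies, barriers from the separated molecules; the geometries come from B3LYP-D3(BJ)/def2-SVP.

From B3LYP/def2-SVP to B3LYP-D3(BJ)/def2-SVP this step's barrier goes from 82.9 kcal/mol to 75.6 kcal/mol: by -7.3 kcal/mol. Of its class 60 steps are computed alike: for them that move has a median of -6.4 kcal/mol, and eight of ten lie between -8.8 kcal/mol and -4.9 kcal/mol: this step lies inside that span. The barrier at B3LYP-D3(BJ)/def2-SVP of a next step computed alike is estimated by its barrier at B3LYP/def2-SVP with the class's median added, give or take 2.4 kcal/mol: the sum lay that near in eight of ten or more of the steps counted. Left as it stands, this step's 82.9 kcal/mol at B3LYP/def2-SVP lies 7.3 kcal/mol from its barrier at B3LYP-D3(BJ)/def2-SVP; with the median added the sum reads 76.5 kcal/mol and misses by 0.9 kcal/mol: within the allowance. The 60 steps counted include this step.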